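Which bonds change in the step `C1CO[B:5]([CH2:7][CH:2]=[CH2:6])O1.c1csc([CH:4]=[O:8])c1>>c1csc([C@H:4]([CH2:6][CH:2]=[CH2:7])[O:8][B:5]2OCCO2)c1`, and what barrier does the calculation give it?

Boron atom B5 in `C1CO[B:5]([CH2:7][CH:2]=[CH2:6])O1` sits in a five-membered ring, bonded to two ring oxygens that are linked by two methylene groups, and its third bond goes to the methylene carbon C7 of an allyl group. Beyond C7 stands C2, which bears one hydrogen and is double-bonded to the terminal methylene carbon C6. The second reactant, `c1csc([CH:4]=[O:8])c1`, is an aldehyde: C4 bears one hydrogen, a double bond to O8 and a thiophene ring, joined at the ring carbon next to sulfur.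

The step drawn here, read from left to right, is an allylboration of an aldehyde.

The reacting atoms are B5, C7, C2, C6, C4 and O8. C6-C4 forms, joining the terminal carbon of the allyl group to the aldehyde carbon. B5-O8 forms, joining boron to the aldehyde oxygen. C7-B5 breaks. C2-C7 rises to a double bond, C6-C2 drops to a single bond, and O8-C4 drops to a single bond. The allyl group thus ends up bonded through C6, at the opposite end from C7. The thiophene ring and the five-membered boron ring carry none of the bonds that change. At the saddle point the reacting atoms form a ring of six atoms, a chair. In the product `[CH2:7]=[CH:2][CH2:6][C@H:4]([O:8][B:5]1OCCO1)c1cccs1`, C4 is a drawn stereocentre bearing hydrogen, the thiophene ring, O8 and the allyl group, and B5 bears three oxygens.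

Counted from the separated molecules: electronic energies, gas phase, geometries from B3LYP-D3(BJ)/def2-SVP throughout.

+7.0 kcal/mol: by so much this step's barrier moves from B3LYP-D3(BJ)/def2-SVP, 3.2 kcal/mol, to B3LYP-D3(BJ)/def2-TZVP, 10.2 kcal/mol.

Its class, 56 steps computed alike, has a median of +6.8 kcal/mol for that change, with eight of ten from +5.6 kcal/mol to +8.1 kcal/mol: this step lies inside that span.

The barrier at B3LYP-D3(BJ)/def2-SVP with the class's median added came within 1.3 kcal/mol of the barrier at B3LYP-D3(BJ)/def2-TZVP in eight of ten or more of these steps: allow for as much on a next step of the class.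

For this step the sum is 10.0 kcal/mol and the barrier at B3LYP-D3(BJ)/def2-TZVP 10.2 kcal/mol: 0.2 kcal/mol apart, within the allowance.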